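A: Start with what is drawn. The reactant `Cc1n[n:9]([CH3:4])c[cH:1]1` is a five-membered ring with two adjacent nitrogens. N9 carries a methyl group, whose carbon is C4 and one of whose hydrogens is H4. C1 is a ring carbon bearing H1; on one side of it sits the ring carbon that holds the other methyl group, on the other side the ring carbon attached to N9.

B: And the products?

A: `[CH2:4]=[N+:9]1C=[C:1]=C(C)[N-]1` and `[H][H]`. C4-H4 breaks, C1-H1 breaks, and H4-H1 forms. As drawn, C4-N9 rises to a double bond, N9 takes a positive formal charge, and the neighbouring nitrogen a negative one. C1 ends up with two double bonds inside the ring. The reacting atoms close a ring of six at the transition state.

B: What would one guess from that alone?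

A: The forecaster reasoned that the ring would give up its cyclic conjugation for a charge-separated, cumulated product with nothing to pay it back. It expected the product to lie high, and it expected the barrier to sit somewhat above that. The forecaster thought the methyl hydrogen next to nitrogen would be the weaker one to pull off, so that C4-H4 should stretch first. It expected C1-H1 to yield only as the ring electrons reorganise. A product-like saddle point was expected, because the forecaster judged the step to be costly in energy. No intermediate stage was expected on the way.

B: Then walk the path. Conventions before anything else.

A: For the energies, what follows is electronic energy at B3LYP-D3(BJ)/def2-SVP in the gas phase wherever nothing else is named, with each barrier counted from the minimum at the reactant end of the path. For the bonds, the bond orders are of Wiberg's kind, in the IAO basis.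

B: Where do the three bonds stand near the start of the stretch?

A: The calculation gives that at 4% of the stretch of the path in which the bonds change the electronic energy at B3LYP-D3(BJ)/def2-SVP in the gas phase is 84.6 kcal/mol above the minimum at the reactant end of the path, with H4-H1 at 2.39 Å (bond order 0.00), C4-H4 at 1.10 Å (0.95), C1-H1 at 1.17 Å (0.76).

B: Next I would look at the two hydrogens and at the methyl bond near the middle.

A: There, at 49% of that stretch the energy is 138.4 kcal/mol, with H4-H1 at 1.24 Å (bond order 0.20), C4-H4 at 1.32 Å (0.74), C1-H1 at 1.74 Å (0.32).

B: Which bond to hydrogen goes at which point of the stretch?

A: For the ring hydrogen, C1-H1 reaches half of its change at 25% of the stretch of the path in which the bonds change. For the methyl hydrogen, C4-H4 reaches half of its change at 60% of that stretch.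

B: On the sequence, then?

A: The blind forecast that C4-H4 would change before C1-H1 along the path does not hold: along the path C1-H1 changes before C4-H4.

B: Where is the top?

A: By the calculation, the transition state lies at 60% of the stretch of the path in which the bonds change. At that point, at the transition state, C1-H1 is further along than C4-H4, and C4-H4 and H4-H1 are about equally far along at the transition state.

B: And the forecaster's placement of it?

A: The blind forecast that the transition state would be late does not hold: judged by how far the bond changes have come, the transition state is central.

B: Is there any pause along the way?

A: On the form of the path: the forecast that the path would run in one stage holds: the path runs in one stage.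

B: How high is the summit?

A: The calculation gives a 145.8 kcal/mol barrier in electronic energy above the minimum at the reactant end of the path at B3LYP-D3(BJ)/def2-SVP in the gas phase. On the same geometries it also gives a 145.0 kcal/mol barrier in electronic energy above the minimum at the reactant end of the path at ωB97M-V/def2-TZVP//B3LYP-D3(BJ)/def2-SVP in the gas phase.

B: Against the guessed height?

A: The blind forecast of 105.0 kcal/mol for the barrier in electronic energy above the minimum at the reactant end of the path at B3LYP-D3(BJ)/def2-SVP in the gas phase came out 40.8 kcal/mol too low.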